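Which groups sit on the reacting atoms? In `CN(C)[C:3](O)=[O:5]` the carbonyl carbon C3 carries a dimethylamino group and a hydroxyl group besides its double bond to O5. In `[NH2:7][CH:1]=[CH2:2]` the amino nitrogen N7 bears H7 and is bonded to C1, which is doubly bonded to the methylene carbon C2.

Which bonds have to change? The product is `[H]/[N:7]=[CH:1]/[CH2:2][C:3](O)(N(C)C)[OH:5]`. C3-C2 forms and O5-H7 forms, while N7-H7 breaks. C1-C2 drops to a single bond, N7-C1 rises to a double bond, and C3-O5 drops to a single bond. At the transition state the reacting atoms form a ring of six atoms.

What would one expect from the structures alone? The forecaster reasoned that both heteroatom groups on C3 donate into the carbonyl carbon and make it a very poor partner for attack. It reasoned that this stabilisation would be given up once C3 becomes tetrahedral, so the product should lie above the reactants. The forecaster inferred a late transition state with a short C3-C2 distance. The forecaster thought that attack by C2 would make H7 acidic and O5 basic, so the hydrogen was expected to sit about equally between N7 and O5. C3-C2 should therefore be the further advanced of the two forming bonds. For the barrier the forecaster reasoned from additions of related amines to aldehydes, and it expected the lost stabilisation at C3 to push the value up.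

The energies are electronic energies at B3LYP-D3/TZVP in the gas phase, each side as the set optimised it, each molecule on its own: the energies and the saddle point come from the RGD1 data set, which assigned the saddle point to this reaction with a trained classifier and reports no path followed from it at a DFT level. Ours are the bond orders (Wiberg, IAO basis) and the IAO charges, at B3LYP-D3(BJ)/def2-SVP on the set's geometries.

How long are the three bonds at the saddle point? The optimised structure has C3-C2 at 1.77 Å and O5-H7 at 1.65 Å and N7-H7 at 1.07 Å at the transition state. On the carbon-carbon distance, the forecast of 1.70 Å for C3-C2 was 0.07 Å too short, which counts as a hit. For the hydrogen and its new partner: the forecast of 1.30 Å for O5-H7 was 0.35 Å too short.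

How far has each bond come? By bond order, C3-C2 has made 68% of its change in bond order, and O5-H7 has made 21% of its change in bond order. The breaking bond can be set beside them: N7-H7 has made 23% of its change in bond order. The blind forecast that C3-C2 would be further along than O5-H7 at the transition state holds: at the transition state, C3-C2 is further along than O5-H7. Over all three, the three forming and breaking bonds have made 38% of their change in bond order on average at the transition state, and the saddle point is early. By this average, it lies earlier than the forecaster expected.

How high is the barrier? The calculation finds a 34.9 kcal/mol barrier above the separate reactants. The blind forecast of 33.0 kcal/mol for the barrier was 1.9 kcal/mol too low, which counts as a hit.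

How do the two sides compare? The step has a reaction energy that comes to 15.3 kcal/mol. The way back shows a 19.6 kcal/mol reverse barrier above the product.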